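`C[C:3]1(C)[CH:9]=[C:2](Oc2ccccc2)[CH:1]=[CH:7][S:8]1>>C[C:3](C)=[CH:9]/[C:2](Oc1ccccc1)=[CH:1]\[CH:7]=[S:8]`

`C[C:3]1(C)[CH:9]=[C:2](c2cc(F)cc(F)c2)[CH:1]=[CH:7][S:8]1>>C[C:3](C)=[CH:9]/[C:2](c1cc(F)cc(F)c1)=[CH:1]\[CH:7]=[S:8]`

Taken from left to right as drawn, the one reaction is a six-electron ring opening of a 2H-thiopyran, in which the bond from sulfur to the saturated ring carbon breaks, to an open-chain thiocarbonyl compound with a cis middle double bond and so is the other.

One change separates the two structures: the group on C2 is a phenoxy group in the phenoxy member and a 3,5-difluorophenyl group in the 3,5-difluorophenyl member. Everything else in the drawings is shared, so one description of the bonds covers both.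

Left-hand side, each member: a six-membered ring holding one sulfur atom. Going round it: S8, C7, C1, C2, C9, C3, then back to S8. C3 is the saturated ring carbon and carries two methyl groups. The ring's double bonds are C9-C2 and C1-C7.

Right-hand side, each member: an open chain, with the dimethyl-bearing C3 at one end and the thiocarbonyl sulfur S8 at the other.

Bond changes: S8-C3 breaks, and it is the one bond lost outright. No new sigma bond forms. S8-C7 rises to a double bond, as do C3-C9 and C2-C1. C9-C2 and C1-C7 each drop to a single bond.

Where the group sits, on both sides: directly on C2, an atom whose two chain bonds both change. In the phenoxy member, its oxygen atom is the link to C2. In the 3,5-difluorophenyl member, a ring carbon is the link, and the two fluorine atoms stand further off on that ring. Relative to the broken bond, C9 stands between C2 and C3, and C1 and C7 stand between C2 and S8.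

Both reaction energies are defined alike: the difference between the reactant and the product, each at its lowest located minimum, with the left-hand side subtracted; the structures of reactants and products were optimised once, at B3LYP-D3(BJ)/def2-SVP, and their harmonic frequencies come from that level too; the reaction energies compared come from the single level B3LYP-D3(BJ)/def2-SVP, for the gas phase; which member has the lower, that is the more negative, reaction energy is said only for differences above 1.0 kcal/mol; free energy is meant at 298.15 K, with each molecule as an ideal gas at 1 atm.

In electronic energy, 10.6 kcal/mol is computed as the reaction energy of the phenoxy member, 13.2 kcal/mol as that of the 3,5-difluorophenyl member: the phenoxy member is lower in reaction energy by 2.6 kcal/mol.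

In free energy the phenoxy member shows a reaction energy of 7.1 kcal/mol, the 3,5-difluorophenyl member one of 10.7 kcal/mol: a difference of 3.6 kcal/mol, and the phenoxy member lies lower.

The difference, the 3,5-difluorophenyl member's reaction energy less the phenoxy member's, is itself a reaction energy: that of a formal exchange, the 3,5-difluorophenyl member's reaction run forwards and the phenoxy member's run backwards.

The step from electronic energy to free energy changes the reaction energy of the phenoxy member by -3.5 kcal/mol and that of the 3,5-difluorophenyl member by -2.5 kcal/mol; the difference reads +2.6 kcal/mol in electronic energy and +3.6 kcal/mol in free energy and so changes by 1.0 kcal/mol.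

The count for this class covers 222 pairs built from 205 reactions: a reaction energy shifts by 2.8 kcal/mol in the median, a difference by 0.3 kcal/mol (sizes only); eight in ten differences change by 0.6 kcal/mol at most; a lower member can be named in electronic energy in 181 pairs: in free energy the same member is lower in 171, the other in none, and the call is too close in 10; that count includes this pair.

If a further pair from the class is to be judged, the difference in electronic energy is kept as the estimate in free energy, with 0.6 kcal/mol either way covering eight cases out of ten; the ranking is kept in 171 of 181 ranked pairs; one reaction energy alone shifts by 2.8 kcal/mol in the median, at least double the 0.3 kcal/mol of a difference; the accuracy of the harmonic treatment is not what these counts test.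

For this pair the rule is off by 1.0 kcal/mol, a miss outside the 0.6 kcal/mol that covers eight pairs in ten; the phenoxy member stays the lower member, in electronic energy and in free energy.

How often such an estimate holds was counted on some computed cases of the class; for further cases it may hold less often.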